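The question is how high the barrier of the step `Clc1ccc([C:3]2=[CH:6][CH:8]=[CH:5][C@H:9]2[SiH3:4])cc1>>Clc1ccc([C@@:3]2([SiH3:4])[CH:9]=[CH:5][CH:8]=[CH:6]2)cc1` stands and what its transition state looks like.

The forecaster could see the structures, the bonds that change, the level and the medium, and it could see no number of the calculation. The ring has five atoms. In the reactant C3 and C6 share one double bond, C8 and C5 share the other, and C9 is the one saturated ring carbon, bonded to the silyl group. The chlorophenyl group stands on C3, the ring neighbour of C9. In the product C3 is the saturated carbon and carries both groups. Si4-C3 forms and Si4-C9 breaks, while C9-C5 and C6-C8 rise to double bonds and C3-C6 and C8-C5 drop to single bonds.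

The step drawn here, read from left to right, is a [1,5]-sigmatropic shift of a silyl group around a cyclopentadiene ring.

The forecaster reasoned that the large, polarizable silicon would form long, soft bonds that stretch cheaply. It reasoned that this would keep the intrinsic cost of the shift down. The forecaster argued that the new bond would stand at a quaternary carbon bearing the aryl group and would therefore cost energy. It reasoned that the aryl group would lose its conjugation with the diene in the product. Both features should push the barrier up. The step should therefore run uphill, and the saddle point should shift toward the product. The forecaster judged the shift symmetric enough to call the transition state central. The forecaster pictured silicon bridging C9 and C3 through two long partial bonds, with Si4-C3 expected to be slightly the longer.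

Start at the bond that breaks. In the calculation the reactant has Si4-C9 measuring 1.92 Å at the reactant end of the path, and the saddle point has Si4-C9 measuring 2.18 Å at the transition state. The forecast of 2.24 Å for Si4-C9 was 0.06 Å too long, which counts as a hit.

The new bond appears in the optimised product, with Si4-C3 measuring 1.95 Å at the product end of the path, and the saddle point has Si4-C3 measuring 2.16 Å at the transition state. The forecast of 2.30 Å for Si4-C3 was 0.14 Å too long, which counts as a hit. Set side by side, Si4-C3 at the transition state, 2.16 Å, and Si4-C9, 2.18 Å, are about the same.

How far have the bonds come at that point? Bond orders are Wiberg bond orders in the IAO basis and charges are IAO charges, at B3LYP-D3(BJ)/def2-SVP. The saddle point carries an Si4-C3 bond order of 0.41 at the transition state and an Si4-C9 bond order of 0.41. Around the ring the same structure has a C9-C5 bond order of 1.36 and a C6-C8 bond order of 1.47. The other two ring bonds stand at a C3-C6 bond order of 1.28 and a C8-C5 bond order of 1.42. Counted between the two ends of the path, Si4-C3 has made 53% of its change in bond order, and Si4-C9 has made 54% of its change in bond order. On average the two forming and breaking bonds stand at 54% of their change in bond order. On the position of the saddle point, the blind forecast that the transition state would be central holds: the saddle point is central. The path runs in one stage.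

The charges come next, atom by atom. The silicon starts with a charge of 0.65 e on Si4 at the reactant end of the path and the saddle point has a charge of 0.69 e on Si4 at the transition state. The carbon it leaves starts with a charge of -0.36 e on C9 at the reactant end of the path and the saddle point has a charge of -0.24 e on C9 at the transition state. The carbon it goes to starts with a charge of -0.01 e on C3 at the reactant end of the path and the saddle point has a charge of -0.10 e on C3 at the transition state.

Now the energy. The level is ωB97M-V/def2-TZVP//B3LYP-D3(BJ)/def2-SVP in the gas phase and the energies are given in free energy (low modes after Grimme, 1 atm), unless something else is named; a barrier is counted from the minimum at the reactant end of the path. The step as drawn comes with a 5.4 kcal/mol reaction energy in free energy (low modes after Grimme, 1 atm) between the minima at the two ends of the path at ωB97M-V/def2-TZVP//B3LYP-D3(BJ)/def2-SVP in the gas phase.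

A polar continuum is the next question. Going from the gas phase to the SMD (solvation model based on density) continuum model of acetonitrile at B3LYP-D3(BJ)/def2-SVP, in electronic energy, moves the barrier, counted from the reactant at its lowest located minimum, by 0.2 kcal/mol, which counts as about the same. For toluene, going from the gas phase to the SMD (solvation model based on density) continuum model of toluene at B3LYP-D3(BJ)/def2-SVP, in electronic energy, moves the barrier, counted from the reactant at its lowest located minimum, by 0.2 kcal/mol, which counts as about the same.

The height of the climb remains. The barrier in free energy (low modes after Grimme, 1 atm) above the minimum at the reactant end of the path in the gas phase, always with the saddle point and the minima on both sides as optimised at B3LYP-D3(BJ)/def2-SVP, comes to 17.3 kcal/mol at B3LYP-D3(BJ)/def2-SVP, 18.1 kcal/mol at B3LYP/6-31G(d), 14.7 kcal/mol at PBE0-D3(BJ)/def2-SVP, 16.7 kcal/mol at ωB97X-D/6-311+G(d,p) and 14.7 kcal/mol at ωB97M-V/def2-TZVP. The blind forecast of 18.0 kcal/mol for the barrier in free energy (low modes after Grimme, 1 atm) above the minimum at the reactant end of the path at ωB97M-V/def2-TZVP//B3LYP-D3(BJ)/def2-SVP in the gas phase was 3.3 kcal/mol too high.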